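Let us start with what is drawn on the board. `O=[C:2]1[CH:3]=[C:9](Cl)[C@H:8]1C1OCCO1` is a four-membered ring of C2, C3, C9 and C8. C2 carries the carbonyl oxygen and is bonded to C3 and to C8. C3 holds one hydrogen and is double-bonded to C9, which carries the chlorine. C8 closes the ring between C9 and C2, and it carries one hydrogen and the dioxolanyl group, a five-membered ring with two oxygens, attached through the acetal carbon that stands between those oxygens.

Now the fork. Both paths break C2-C8. C2-C3 rises to a double bond, C9-C8 rises to a double bond, and C3-C9 drops to a single bond. We write the two reactions as `O=[C:2]1[CH:3]=[C:9](Cl)[C@H:8]1C1OCCO1>>O=[C:2]=[CH:3]/[C:9](Cl)=[CH:8]/C1OCCO1` and `O=[C:2]1[CH:3]=[C:9](Cl)[C@@H:8]1C1OCCO1>>O=[C:2]=[CH:3]/[C:9](Cl)=[CH:8]\C1OCCO1`. The bonds are the same in both, and the paths go by the names of their alkenes. The two reactant drawings are mirror images, but either enantiomer can take either path. Each product has a ketene end at C2 and C3. In the Z-alkene, `O=[C:2]=[CH:3]/[C:9](Cl)=[CH:8]/C1OCCO1`, the dioxolanyl group stands on the chlorine's side of C9-C8. In the E-alkene, `O=[C:2]=[CH:3]/[C:9](Cl)=[CH:8]\C1OCCO1`, it stands on the side of C3.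

From these structures the forecaster reasoned that the dioxolanyl group would rotate outward on the way to the Z-alkene and inward on the way to the E-alkene. The forecaster argued that the electronic character of that group would decide the direction. It reasoned that the acetal carbon would act as a sigma donor toward C8 (probably a mistake, since a carbon bearing two oxygens is inductively electron-withdrawing) and would be no strong pi acceptor. The forecaster expected that the inward path would carry an electronic penalty and a second penalty from the size of the group near the ketene end. The forecaster expected that the Z-alkene path would have the lower barrier, and it guessed a figure for the gap.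

Energies are given in electronic energy at ωB97M-V/def2-TZVP//B3LYP-D3(BJ)/def2-SVP in the gas phase, unless something else is named, and a barrier is counted from the reactant at its lowest located minimum. On the order of the two barriers, the blind forecast that the Z-alkene path would have the lower barrier holds: the barrier in electronic energy above the reactant at its lowest located minimum at ωB97M-V/def2-TZVP//B3LYP-D3(BJ)/def2-SVP in the gas phase on the E-alkene path, 29.0 kcal/mol, is higher than that on the Z-alkene path, 27.2 kcal/mol. The blind forecast of 3.0 kcal/mol for the gap by which the Z-alkene path would lie below the other, both barriers taken in electronic energy above the reactant at its lowest located minimum at ωB97M-V/def2-TZVP//B3LYP-D3(BJ)/def2-SVP in the gas phase, came out 1.2 kcal/mol too large, which counts as a hit.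

Set side by side, the barrier in electronic energy above the reactant at its lowest located minimum at ωB97M-V/def2-TZVP//B3LYP-D3(BJ)/def2-SVP in the gas phase of the E-alkene path lies 1.8 kcal/mol above that of the Z-alkene path. For the fork on our board, the Z-alkene path is favoured over the E-alkene path, of the paths computed.

Next we go to the two saddle points, and for those we want bond orders: by bond order is meant the Wiberg bond order in the IAO basis, at B3LYP-D3(BJ)/def2-SVP. On the path to the Z-alkene, C2-C8 stands at 59% of its change in bond order at the Z-alkene transition state, and the Z-alkene transition state is central. On the path to the E-alkene, C2-C8 stands at 63% of its change in bond order at the E-alkene transition state, and the E-alkene transition state is late. Placing the two breaking bonds next to each other, we see that the share of its change in bond order that C2-C8 has made at the Z-alkene transition state, 59%, and that at the E-alkene transition state, 63%, are about the same.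

Then we step from the saddle points to the products: the reaction energy in electronic energy between the separate, relaxed molecules of the two sides at ωB97M-V/def2-TZVP//B3LYP-D3(BJ)/def2-SVP in the gas phase on the Z-alkene path, 0.7 kcal/mol, and that on the E-alkene path, 0.4 kcal/mol, are about the same. One comparison remains for the board: the barrier in electronic energy above the reactant at its lowest located minimum at B3LYP-D3(BJ)/def2-SVP in the gas phase on the Z-alkene path, 24.7 kcal/mol, and that on the E-alkene path, 25.7 kcal/mol, are about the same.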